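The forecaster saw the structures, the bonds that change, the level and the medium; it saw no number of the calculation. The step as drawn is `CC1(C)CC(=O)c2c([S@:4]([CH2:2][CH:8]=[CH2:6])=[O:3])sc(-c3nccs3)c2C1>>c1nc(sc1)-c1sc(c2c1CC(CC2=O)(C)C)[S:4][O:3][CH2:6][CH:8]=[CH2:2]`. As drawn, the step is a [2,3]-sigmatropic shift of an allyl sulfoxide.

In the reactant, S4 carries O3, the allyl group through C2, and a thiophene ring. That thiophene bears a thiazole ring and is fused to a six-membered ketone ring with two methyl groups. In the product, O3 bridges S4 and C6, and C2 is the terminal alkene carbon. Between the drawn structures C6-O3 forms and C2-S4 breaks. C8-C2 becomes a double bond, C6-C8 becomes a single bond, and S4-O3 drops to a single bond.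

The forecaster reasoned that charges needed no full separation. It reasoned that an allylic carbon-sulfur bond to an oxidised sulfur should be weak. The forecaster judged that polarisation of the sulfur-oxygen bond made O3 a good nucleophile toward the alkene terminus. It thought that the thiophene would stabilise the developing sulfenate sulfur, whose lone pairs could delocalise into the ring. The ketone oxygen might also interact favourably with divalent sulfur. The forecaster concluded that the barrier should lie a little below that of simple aryl allyl sulfoxides. For the transition state, the breaking carbon-sulfur bond was expected to stretch readily, since sulfur was large and its bonds soft. The forming carbon-oxygen bond was expected to be long compared with its length in the product.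

Both energies and geometries were taken from the neural network potential OrbMol v2. Energies are gas-phase electronic energy, measured from the minimum at the start of the path. The calculation assigns the step a barrier of 23.3 kcal/mol, and the blind forecast of 19.0 kcal/mol for the barrier ended up 4.3 kcal/mol too low. The two sides of the step are separated by a reaction energy of -1.0 kcal/mol from the first minimum to the last. A single initial conformer lies behind the barrier.

GFN2-xTB provided the bond orders, of Wiberg's kind. The computed saddle point has S4-O3 with a bond order of 1.58 at the saddle, C8-C2 with a bond order of 1.50 and C6-C8 with a bond order of 1.43. The breaking bond comes next. The reactant has C2-S4 measuring 1.84 Å at the start of the path. The saddle point has C2-S4 of length 2.38 Å in the transition state, and the guess of 2.40 Å for C2-S4 came out 0.02 Å too long. Its bond order there is given by C2-S4 with a bond order of 0.35. The forming bond remains, with C6-O3 with a bond order of 0.36. The product has a C6-O3 separation of 1.45 Å at the end of the path. The saddle point has C6-O3 at 1.98 Å in the transition structure, and the forecast of 2.10 Å for C6-O3 turned out 0.12 Å too long. The potential approximates ωB97M-V in def2-TZVPD. The energy of the saddle point was lowered by three tenths of a kcal/mol, to match DFT on similar steps. The gas-phase reaction energy does not settle the direction: in solution an allylic sulfoxide is usually more stable than its sulfenate, though less so with an electron-poor ring on sulfur.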